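Begin with the ring of six reacting atoms at the saddle point of this step, `C[C:1](C)=[CH2:7].CO[NH:5][CH3:9]>>CO[N:5]=[CH2:9].C[CH:1](C)[CH3:7]`. Walk round it and you pass C1, C7, H9, C9, N5 and H5.

What can you read off the drawing? On the left stand the alkene `[CH2:7]=[C:1](C)C` and the hydrogen carrier `[CH3:9][NH:5]OC`. Where do the two moving hydrogens start? H9 sits on C9, the carbon of the methyl group on nitrogen, and H5 sits on N5, which also carries the methoxy group. Where do they end? H9 ends on C7, the methylene end of the double bond, and the former H5 on C1, the carbon with the two methyl groups. So C7-H9 and C1-H5 form, while H9-C9 and H5-N5 break. C9-N5 rises to a double bond, and C1-C7 drops to a single bond. What you are left with is `C=NOC` and `CC(C)C`.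

The saddle point and the minima on both sides were optimised at B3LYP-D3(BJ)/def2-SVP. Every other level you will meet today is a single point on those geometries. What is open? How high is the barrier at each level? And how many kcal/mol separate each of those levels from the one that supplied the geometries?

Let us fix the convention: barriers are counted from the separated molecules; unless something else is named they are given in electronic energy, in the gas phase, at B3LYP-D3(BJ)/def2-SVP. Where the geometries were found, the calculation gives the step a 33.7 kcal/mol barrier in electronic energy above the separated molecules at B3LYP-D3(BJ)/def2-SVP in the gas phase. The first of the single points gives it a 39.8 kcal/mol barrier in electronic energy above the separated molecules at B3LYP/def2-SVP//B3LYP-D3(BJ)/def2-SVP in the gas phase. The second brings a 43.5 kcal/mol barrier in electronic energy above the separated molecules at M06-2X/def2-TZVP//B3LYP-D3(BJ)/def2-SVP in the gas phase. The third brings a 43.8 kcal/mol barrier in electronic energy above the separated molecules at ωB97M-V/def2-TZVP//B3LYP-D3(BJ)/def2-SVP in the gas phase.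

Now the two sides of the reaction. Where do the products stand relative to the reactants? You start again from the level of the geometries, with a reaction energy in electronic energy between the separate, relaxed molecules of the two sides at B3LYP-D3(BJ)/def2-SVP in the gas phase that comes to -11.9 kcal/mol. Next you have a reaction energy in electronic energy between the separate, relaxed molecules of the two sides at B3LYP/def2-SVP//B3LYP-D3(BJ)/def2-SVP in the gas phase that comes to -11.7 kcal/mol. The calculation then yields a reaction energy in electronic energy between the separate, relaxed molecules of the two sides at M06-2X/def2-TZVP//B3LYP-D3(BJ)/def2-SVP in the gas phase that comes to -10.5 kcal/mol. Finally, you read a reaction energy in electronic energy between the separate, relaxed molecules of the two sides at ωB97M-V/def2-TZVP//B3LYP-D3(BJ)/def2-SVP in the gas phase that comes to -11.2 kcal/mol.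

Back to the barrier, then, and to the distance of each level from the geometries' own. What does the dispersion term do at the saddle point? Here is its share: at B3LYP-D3(BJ)/def2-SVP, in electronic energy, the D3(BJ) dispersion term lowers the barrier, counted from the separated molecules, by 6.1 kcal/mol. And the other two levels? Take them in the same order. Next in line, going from B3LYP-D3(BJ)/def2-SVP to M06-2X/def2-TZVP//B3LYP-D3(BJ)/def2-SVP, in electronic energy in the gas phase, raises the barrier, counted from the separated molecules, by 9.8 kcal/mol. Finally, going from B3LYP-D3(BJ)/def2-SVP to ωB97M-V/def2-TZVP//B3LYP-D3(BJ)/def2-SVP, in electronic energy in the gas phase, raises the barrier, counted from the separated molecules, by 10.1 kcal/mol.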